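`F/[C:7]([C:8](c1ccccc1)=[CH2:5])=[CH:4]/[CH3:3]`

The methyl group, C3, sits on C4, and the methylene end, C5, sits on C8, which also bears the phenyl group. The fluorine atom sits on C7, between C4 and C8. The chain of carbons runs C3, C4, C7, C8, C5, with H3 on C3 at one end of it. The step as drawn is `F/[C:7]([C:8](c1ccccc1)=[CH2:5])=[CH:4]/[CH3:3]>>F/[C:7](=[C:8](\c1ccccc1)[CH3:5])[CH:4]=[CH2:3]`.

Which bonds have to change? H3-C5 forms and H3-C3 breaks. C3-C4 rises to a double bond. C7-C8 rises to a double bond. C4-C7 drops to a single bond. C8-C5 drops to a single bond. The step drawn here, read from left to right, is a [1,5]-sigmatropic hydrogen shift.

What should the path look like from the structures alone? The forecaster reasoned that the phenyl group would stay conjugated on both sides of the step. It inferred that the two ends of the path would lie close in energy. The forecaster expected the breaking of H3-C3 and the forming of H3-C5 to run in concert. It expected H3 to stand roughly midway between C3 and C5 at the saddle point, in a central transition state. A single stage with no intermediate was expected as well. The forecaster reasoned that the barrier would come from the hydrogen having to bridge two distant carbons.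

The path itself comes next. Energies are given in electronic energy at B3LYP-D3(BJ)/def2-SVP in the gas phase and a barrier is counted from the minimum at the reactant end of the path, unless something else is named. By bond order is meant the Wiberg bond order in the IAO basis. The two bonds to watch are H3-C5 and H3-C3: once 26% of the stretch of the path in which the bonds change lies behind, the electronic energy at B3LYP-D3(BJ)/def2-SVP in the gas phase has come to 23.0 kcal/mol above the minimum at the reactant end of the path; H3-C5 measures 1.77 Å (bond order 0.13), H3-C3 measures 1.14 Å (0.81).

Where does the transition state lie? The transition state is reached at 49% of the stretch of the path in which the bonds change. The blind forecast that the transition state would be central holds: early or late is judged here by the bond orders: on average the two forming and breaking bonds have come 51% of their way at the transition state (early under 40%, late over 60%), which makes it central; the place on the way, in per cent of the stretch, is a second measure.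

How high is the climb to that point? The calculation arrives at a barrier that comes to 38.6 kcal/mol above the minimum at the reactant end of the path, in electronic energy at ωB97M-V/def2-TZVP//B3LYP-D3(BJ)/def2-SVP in the gas phase. Beside it stands a barrier that comes to 33.2 kcal/mol above the minimum at the reactant end of the path, in electronic energy at B3LYP-D3(BJ)/def2-SVP in the gas phase. The blind forecast of 34.0 kcal/mol for the barrier in electronic energy above the minimum at the reactant end of the path at B3LYP-D3(BJ)/def2-SVP in the gas phase was 0.8 kcal/mol too high, which counts as a hit.

Do H3-C3 and H3-C5 change together or one after the other? H3-C5 is half changed at 49% of the stretch of the path in which the bonds change, and H3-C3 is half changed at 48% of that stretch. H3-C3 and H3-C5 are about equally far along at the transition state. The blind forecast that the two bonds would change together along the path is left without a verdict here.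

How many stages does the path have? The forecast that the path would run in one stage holds: the path runs in one stage.

What do H3-C5 and H3-C3 look like on the descent? Once 98% of the stretch of the path in which the bonds change lies behind, the electronic energy at B3LYP-D3(BJ)/def2-SVP in the gas phase has come to 14.7 kcal/mol above the minimum at the reactant end of the path; H3-C5 measures 1.11 Å (bond order 0.89), H3-C3 measures 2.03 Å (0.05). The point at 98% of that stretch is not the path's end: its energy stands 13.8 kcal/mol above the minimum at the product end of the path. The calculation gives a reaction energy of 0.9 kcal/mol between the minima at the two ends of the path, in electronic energy at B3LYP-D3(BJ)/def2-SVP in the gas phase.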